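Look at these two molecules with me: the ethyl member `CC[C@@H:3]1[CH2:5][C:7](C(F)(F)F)=[N:2]1` and the methoxy member `CO[C@H:3]1[CH2:5][C:7](C(F)(F)F)=[N:2]1`. What do you see in each? You see a four-membered ring with one double bond, between carbon and nitrogen, and a trifluoromethyl group on that carbon. Now name the ring atoms as the reaction does. N2 is the nitrogen, C7 is its double-bonded partner with the trifluoromethyl group, C5 is the methylene carbon, and C3 joins C5 to N2 and bears the group that varies.

Here is the ethyl member again, with its labels: `CC[C@@H:3]1[CH2:5][C:7](C(F)(F)F)=[N:2]1>>CC/[CH:3]=[N:2]/[C:7](C(F)(F)F)=[CH2:5]`. What happens to it? C5-C3 breaks and the ring opens to a chain. In the same step N2-C3 rises to a double bond, C5-C7 rises to a double bond, and C7-N2 drops to a single bond. All five members are drawn with this same change.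

What differs, then? Only the group on C3, and C3 is an atom of the breaking bond. Besides the two you have met, there are the fluoro member `F[C@@H:3]1[CH2:5][C:7](C(F)(F)F)=[N:2]1`, the 4-methoxyphenyl member `COc1ccc([C@@H:3]2[CH2:5][C:7](C(F)(F)F)=[N:2]2)cc1` and the 4-(methoxycarbonyl)phenyl member `COC(=O)c1ccc([C@@H:3]2[CH2:5][C:7](C(F)(F)F)=[N:2]2)cc1`. Sort them by the atom attached to C3. That atom is oxygen in the methoxy member and fluorine in the fluoro member. It is carbon in the other three: a saturated carbon in the ethyl member and a benzene ring carbon in the two phenyl members. Those two benzene rings differ in the group at the para position, a methoxy group in one and an ester group in the other.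

How high is the climb? Barriers are counted from the reactant at its lowest located minimum; unless something else is named they are given in electronic energy, in the gas phase, at ωB97M-V/def2-TZVP//B3LYP-D3(BJ)/def2-SVP. Take the pair you met at the start. The highest barrier in electronic energy above the reactant at its lowest located minimum at ωB97M-V/def2-TZVP//B3LYP-D3(BJ)/def2-SVP in the gas phase in the series is 34.2 kcal/mol, for the ethyl member. The lowest barrier in electronic energy above the reactant at its lowest located minimum at ωB97M-V/def2-TZVP//B3LYP-D3(BJ)/def2-SVP in the gas phase in the series is 24.7 kcal/mol, for the methoxy member. Where do the others come? The barrier in electronic energy above the reactant at its lowest located minimum at ωB97M-V/def2-TZVP//B3LYP-D3(BJ)/def2-SVP in the gas phase for the 4-(methoxycarbonyl)phenyl member, 30.5 kcal/mol, and that for the fluoro member, 29.6 kcal/mol, are about the same. The remaining ring has a barrier for the 4-methoxyphenyl member of 28.6 kcal/mol in electronic energy above the reactant at its lowest located minimum at ωB97M-V/def2-TZVP//B3LYP-D3(BJ)/def2-SVP in the gas phase. Across these molecules you are looking at a range of 9.5 kcal/mol between the lowest and the highest value of the barrier in electronic energy above the reactant at its lowest located minimum at ωB97M-V/def2-TZVP//B3LYP-D3(BJ)/def2-SVP in the gas phase in the series.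

What moves along with the barrier? Take one quantity at a time, and begin with the energy of the open chain against its ring. In rising order of the reaction energy in electronic energy between the separate, relaxed molecules of the two sides at ωB97M-V/def2-TZVP//B3LYP-D3(BJ)/def2-SVP in the gas phase: the methoxy member, -15.1 kcal/mol; the 4-methoxyphenyl member, -9.2 kcal/mol, and the fluoro member, -8.8 kcal/mol, about the same; the 4-(methoxycarbonyl)phenyl member, -7.6 kcal/mol; the ethyl member, -6.0 kcal/mol. Does the reaction energy go along with the barrier here? Among the five members, in every pair that differs in both, the lower barrier in electronic energy above the reactant at its lowest located minimum at ωB97M-V/def2-TZVP//B3LYP-D3(BJ)/def2-SVP in the gas phase goes with the lower reaction energy between the separate, relaxed molecules of the two sides.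

Now to the transition state. The bond orders are of Wiberg's kind, in the IAO basis and the charges are IAO charges, at B3LYP-D3(BJ)/def2-SVP. The transition state is central in all five members. How long is the breaking bond at that point? For the two members bound through oxygen and fluorine, you find C5-C3 measuring 2.04 Å at the transition state of the methoxy member and C5-C3 measuring 2.06 Å at the transition state of the fluoro member. For the three bound through carbon, you find C5-C3 measuring 2.08 Å at the transition state of the 4-methoxyphenyl member, C5-C3 measuring 2.09 Å at the transition state of the 4-(methoxycarbonyl)phenyl member and C5-C3 measuring 2.11 Å at the transition state of the ethyl member. Does the C5-C3 distance at the transition state go along with the barrier? Among the five members, in every pair that differs in both, the lower barrier in electronic energy above the reactant at its lowest located minimum at ωB97M-V/def2-TZVP//B3LYP-D3(BJ)/def2-SVP in the gas phase goes with the shorter C5-C3 distance at the transition state; in four further pairs the barrier differs though that distance does not.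

Now the charges, beginning at C5. In rising order of the charge on C5 at the transition state: the methoxy member, -0.39 e; the 4-methoxyphenyl member, -0.36 e, and the ethyl member, -0.35 e, and the fluoro member, -0.35 e, and the 4-(methoxycarbonyl)phenyl member, -0.34 e, about the same. And on C3, the atom that bears the group? The members bound through oxygen and fluorine carry a charge of 0.23 e on C3 at the transition state of the methoxy member and a charge of 0.32 e on C3 at the transition state of the fluoro member. The members bound through carbon carry a charge of 0.05 e on C3 at the transition state of the 4-methoxyphenyl member, a charge of 0.04 e on C3 at the transition state of the 4-(methoxycarbonyl)phenyl member and a charge of 0.07 e on C3 at the transition state of the ethyl member. Does the charge on C3 go along with the barrier? Among the five members, in four of the six pairs that differ in both, the lower barrier in electronic energy above the reactant at its lowest located minimum at ωB97M-V/def2-TZVP//B3LYP-D3(BJ)/def2-SVP in the gas phase goes with the more positive charge on C3 at the transition state, in the other two with the less positive: the two do not go one way together; in two further pairs the barrier differs though that charge does not.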